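Start with what sits on the reacting carbons. In `[O:2]=[C:6]=CCl` the carbon bearing chlorine and a hydrogen is joined to C6, and C6 carries O2 through a double bond. In `CO[C:8](C)=[C:7]=O` C8 holds a methoxy group and a methyl group, and its neighbour C7 ends in an oxygen of its own. Both molecules are ketenes, each with a carbon that has two double bonds.

Now look at the drawn product, `CO[C@:8]1(C)[C:7](=O)[O:2]/[C:6]1=C/Cl`. C8 still holds its methoxy and methyl groups. The new bonds are C8-C6 and C7-O2, which gives a four-membered ring running C8, C6, O2, C7 and back to C8. C8-C7 drops to a single bond, and so does C6-O2. C7 keeps its oxygen as a carbonyl group, while C6 stays double-bonded to the carbon bearing chlorine, outside the ring.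

The step drawn here, read from left to right, is a [2+2] cycloaddition of two ketenes to a 4-alkylidene beta-lactone (the diketene type).

How high is the barrier to this step? How far does that figure differ from level to level? And what happens to the reaction energy?

The saddle point and the minima on both sides were optimised at B3LYP-D3(BJ)/def2-SVP, and every other level here is a single point on those geometries. For the energies that come next, the level is B3LYP-D3(BJ)/def2-SVP in the gas phase and the energies are given in electronic energy, unless something else is named; a barrier is counted from the separated molecules.

The calculation arrives at a barrier in electronic energy above the separated molecules at B3LYP-D3(BJ)/def2-SVP in the gas phase that comes to 10.9 kcal/mol. For the whole step from ketenes to ring, the same structures give a reaction energy in electronic energy between the separate, relaxed molecules of the two sides at B3LYP-D3(BJ)/def2-SVP in the gas phase that comes to -45.1 kcal/mol.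

Now keep those structures and change the level. The next single point brings a barrier in electronic energy above the separated molecules at ωB97M-V/def2-TZVP//B3LYP-D3(BJ)/def2-SVP in the gas phase that comes to 14.2 kcal/mol. Its figure for the whole step is a reaction energy in electronic energy between the separate, relaxed molecules of the two sides at ωB97M-V/def2-TZVP//B3LYP-D3(BJ)/def2-SVP in the gas phase that comes to -46.0 kcal/mol. Set beside the geometry's own level, in electronic energy in the gas phase, the change from B3LYP-D3(BJ)/def2-SVP to ωB97M-V/def2-TZVP//B3LYP-D3(BJ)/def2-SVP raises the barrier, counted from the separated molecules, by 3.4 kcal/mol.

One further level remains, with its own functional and its own basis set. Here the saddle point stands at a barrier in electronic energy above the separated molecules at ωB97X-D/6-311+G(d,p)//B3LYP-D3(BJ)/def2-SVP in the gas phase that comes to 15.5 kcal/mol. The whole step comes out as a reaction energy in electronic energy between the separate, relaxed molecules of the two sides at ωB97X-D/6-311+G(d,p)//B3LYP-D3(BJ)/def2-SVP in the gas phase that comes to -44.5 kcal/mol. Set beside the geometry's own level once again, in electronic energy in the gas phase, the change from B3LYP-D3(BJ)/def2-SVP to ωB97X-D/6-311+G(d,p)//B3LYP-D3(BJ)/def2-SVP raises the barrier, counted from the separated molecules, by 4.6 kcal/mol.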